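`[RhH2+:1]<-1(<-[P:5](C)(C)C)(<-[CH2:3]=[CH:2]1CCSc1c2c(ncn1)n(nc2)Cc1ccc(Cl)cc1)(<-[P:4](C)(C)C)<-[OH]C`

Start with the organic partner: a terminal alkene, C2-C3, held side-on by Rh1. Its C2 carries a chain of methylene groups leading to a thioether sulfur, and that sulfur sits on the pyrimidine ring of a fused pyrazole and pyrimidine with a para-chlorobenzyl group on a pyrazole nitrogen. Here is the step: `[RhH2+:1]<-1(<-[P:5](C)(C)C)(<-[CH2:3]=[CH:2]1CCSc1c2c(ncn1)n(nc2)Cc1ccc(Cl)cc1)(<-[P:4](C)(C)C)<-[OH]C>>[RhH+:1](<-[OH]C)(<-[P:4](C)(C)C)([C@@H:2](CCSc1ncnc2n(ncc21)Cc1ccc(cc1)Cl)[CH3:3])<-[P:5](C)(C)C` What else sits on the metal? In the starting complex Rh1 bears two trimethylphosphine ligands and methanol. Rh1 also carries H1 and another hydride. What happens here is a hydride shift from a cationic rhodium dihydride to the end carbon of a bound alkene. The whole is a cation with one charge, taken without a counterion. Both energies and geometries stem from the neural network potential OrbMol v2. The alkene starts lined up with the bond from Rh1 to H1, so no turn is in the barrier.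

The forecaster, who saw a note on the starting form, the drawing and the kind of step and no number, reasoned that an electron-poor rhodium cation held the alkene tightly and polarised it. It judged that H1, already lined up with C3, faced a short motion with little reorganisation, and that the round hydrogen orbital could keep its contact with the metal while reaching C3, which pointed to a modest barrier. It thought the compact, strongly donating phosphines enriched the hydride and that weakly donating methanol changed little. It reckoned that placing the metal on C2 made a secondary alkyl whose long chain pressed against the phosphines and added a little cost, while a contact growing from the new bond to the metal at the saddle took some of that back. It set the distant heteroaromatic group aside as a source of only weak effects. At the saddle it pictured Rh1-H1 stretched only a little, with H1 still clearly on the metal as it bridged to C3.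

Now turn to the calculation. OrbMol v2 was fitted to ωB97M-V/def2-TZVPD, and a small network taught at this level on like steps corrected its electronic energies. Electronic energies include no zero-point energy, while a hydrogen moves in this step. Gas-phase electronic energy is meant, measured from the first minimum. The step crosses a 4.0 kcal/mol barrier. The barrier is that of one starting conformer. For the barrier the forecast came to 7.0 kcal/mol, 3.0 kcal/mol too high. End minus start is -0.5 kcal/mol, too little to call one the lower.

What moves? C3-H1 forms while Rh1-H1 and Rh1-C3 turn into an agostic contact. How far does H1 travel from the metal? In the starting form Rh1-H1 is 1.57 Å, at the top of the barrier 1.62 Å, in the final form 1.85 Å. For Rh1-H1 in the transition state the forecast came to 1.68 Å, 0.06 Å too long. And C3? Rh1-C3 goes from 2.28 Å in the starting form to 2.24 Å at the top of the barrier and to 2.32 Å in the final form. In the final form C3-H1 is 1.19 Å. No length is given for C3-H1 in the transition structure, where the method is less certain. At the end H1 and C3 are held by Rh1 in an agostic contact that is not drawn. What about the alkene carbons? In the starting form C2-C3 is 1.37 Å, at the top of the barrier 1.42 Å, in the final form 1.49 Å. Rh1-C2 runs from 2.15 Å at the top of the barrier to 2.06 Å in the final form. And the phosphines? Rh1-P5 is 2.39 Å in the starting form, 2.33 Å at the top of the barrier and 2.24 Å in the final form, while Rh1-P4 moves from 2.27 Å through 2.32 Å at the top of the barrier to 2.37 Å. Forms with the ligands rearranged were not computed. This is one step of the cycle, from a complex taken as formed.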